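`CN1[CH2:9][C:3](c2cc(F)cc(F)c2)=[C:1](C)[CH2:4]1`

Take the ring as drawn and note what hangs on it: a methyl group on the nitrogen, a methyl group on C1, and on C3 a phenyl ring with two fluorine atoms, one at each meta position. The whole step is `CN1[CH2:9][C:3](c2cc(F)cc(F)c2)=[C:1](C)[CH2:4]1>>Cn1[cH:9][c:3](-c2cc(F)cc(F)c2)[c:1](C)[cH:4]1.[H][H]`. The step drawn here, read from left to right, is a loss of dihydrogen from a five-membered ring (a 1,4-elimination across the ring).

The starting material, `C[C:1]1=[C:3](c2cc(F)cc(F)c2)[CH2:9]N(C)[CH2:4]1`, has a ring of one nitrogen and four carbons, with one double bond, between C3 and C1. The two remaining ring carbons, C9 and C4, are both bonded to the nitrogen, and each is a methylene carbon with two hydrogens. One hydrogen on each is named here after its carbon: H9 on C9 and H4 on C4. These two leave. Neither C9 nor C4 carries any group besides its hydrogens, so what distinguishes them is their neighbours. C9 is bonded to C3, the carbon with the fluorinated phenyl ring. C4 is bonded to C1, the carbon with the methyl group. The nitrogen, with its own methyl group, is the neighbour that C9 and C4 share.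

Now the bonds. Two bonds break, H9-C9 and C4-H4, and one forms, H9-H4, between two hydrogens that come from different ring carbons. Inside the ring, C9-C3 rises to a double bond and C1-C4 rises to a double bond, while C3-C1 drops to a single bond. The double bond of the starting material thus gives way to two double bonds, one on each side of C3-C1. Each of C9 and C4 keeps its other hydrogen. No bond of the ring breaks, and all five ring atoms stay in place. The methyl groups, the phenyl ring and its fluorine atoms appear in none of the changes, and they stand on the same atoms at the end as at the start. One molecule gives two: the pyrrole `C[c:1]1[cH:4]n(C)[cH:9][c:3]1-c1cc(F)cc(F)c1`, with methyl groups on the nitrogen and on C1 and the fluorinated phenyl ring on C3, and the dihydrogen `[H][H]`.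

How far a bond has come means the share that it has made of its change in Wiberg bond order between the path's two ends; energies are electronic, at B3LYP-D3(BJ)/def2-SVP, in the gas phase, counted from the minimum at the reactant end of the path. The step has a barrier of 45.5 kcal/mol and a reaction energy of +4.1 kcal/mol. The saddle point in numbers: H9-H4 1.11 Å (bond order 0.40), H9-C9 1.49 Å (bond order 0.48) and C4-H4 1.52 Å (bond order 0.47). At the saddle point the three forming and breaking bonds have come 45% of their way on the mean; its class, 128 steps computed alike, has a median of 47%, with eight of ten from 45% to 55%: this step lies at the lower edge of that span, within a point of its end. Halved at the median of their reaction energies, +10.1 kcal/mol, these steps show a median of 45% at the saddle points of the less uphill half and of 48% in the other half: in this class the bonds have come less far at the saddle points of the less uphill steps; this step is of the less uphill half. Three classes computed alike, in the order of their median reaction energies, each with that median and with the median of how far the bonds have come at its saddle points: 46 steps of the kind a 1,3-dipolar cycloaddition of a nitrile ylide to an alkyne: -91.5 kcal/mol, 16%; 94 steps of the kind a six-electron ring closure of a dienylketene to a cyclohexa-2,4-dienone: -28.2 kcal/mol, 28%; this step's own class, 128 steps: +10.1 kcal/mol, 47%. A next step of this step's class has 8 points to allow for around the class's median: eight of ten or more of its steps keep within that; less far the less uphill that next step is.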